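In the fluorinated molecule `C[C:8](F)=[C:4]=O`, C8 carries a methyl group and a fluorine atom and no hydrogen. C8 is doubly bonded to C4, the central carbon of a ketene unit, whose oxygen bears no label. In the other molecule, `CC=[C:2]=[O:1]`, the central ketene carbon is C2 and its oxygen is O1. The carbon doubly bonded to C2 carries a methyl group and one hydrogen, which places that methyl group one carbon away from C2. Both reactants are ketenes: the terminal carbon has two substituents in one and a single substituent in the other.

Between the two molecules, C8-C2 forms, a new bond from the disubstituted end of one ketene to the central carbon of the other, and C4-O1 forms, a new bond from the central carbon of the fluorinated ketene to the oxygen of the other. C8-C4 drops to a single bond, and C2-O1 drops to a single bond.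

The product is `C/C=[C:2]1/[O:1][C:4](=O)[C@:8]1(C)F`. As drawn, it contains a four-membered ring of three carbons and one oxygen. Going round from C2, the ring atoms are O1, C4 and C8, and C8 is joined back to C2. C2 keeps its double bond to the neighbouring carbon, which now stands outside the ring, and the methyl group and hydrogen of the monosubstituted ketene therefore belong to an ethylidene group on C2. C4 keeps its unlabelled oxygen as a carbonyl group and is also bonded to O1, which makes this unit a cyclic ester. C8 keeps its methyl group and fluorine atom and is now a stereocentre, with C2 and C4 as its two ring neighbours.

As drawn, this reaction is a [2+2] cycloaddition of two ketenes to a 4-alkylidene beta-lactone (the diketene type); a card of that class is counted over 44 such reactions that we have computed ourselves, each with a path that joins its two ends; all of them pair ketene or a monosubstituted ketene with a disubstituted ketene, and have 8 to 10 non-hydrogen atoms in all. Energies are electronic energies at ωB97M-V/def2-TZVP//B3LYP-D3(BJ)/def2-SVP in the gas phase; a barrier counts from the separated molecules. From 9.5 kcal/mol to 20.2 kcal/mol run the middle eight tenths of the card's barriers; the median of all is 15.7 kcal/mol. How far such an estimate carries, the members show: left out in turn and given the median of the others, they are missed by 3.5 kcal/mol on the mean; for 43% of them the estimate lies within two kcal/mol. This reaction's own estimate, made without it, is 15.5 kcal/mol. Computed for this reaction itself, the barrier is 17.3 kcal/mol. Against the card's middle eight tenths this barrier lies inside the span. The estimate is 1.8 kcal/mol too low; this miss is smaller than the card's mean error, 3.5 kcal/mol. At the saddle point, C8-C2 measures 1.63 Å to 2.05 Å in eight of ten of the card's reactions, 1.91 Å by the card's estimate and 2.02 Å in the calculation; C4-O1 measures 2.18 Å to 2.51 Å in eight of ten of the card's reactions, 2.42 Å by the card's estimate and 2.24 Å in the calculation. By how far its bonds have changed, this is an early transition state.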